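The diene `[CH2:9]=[CH:5][C:1](=[CH2:8])C` carries a methyl group on C1, and the diene `[CH2:9]=[CH:5][C:1](=[CH2:8])Cl` carries a chlorine on the same atom. The partner in both reactions is the cyanomethyl ester of acrylic acid, `[CH2:3]=[CH:4]C(=O)OCC#N`, with its ester group on C4. In each diene C1 is double-bonded to C8 and singly bonded to C5, and C5 is double-bonded to C9. Two new bonds form, C9-C3 and C8-C4, and a ring of six atoms closes. C5-C1 rises to a double bond. C9-C5, C1-C8 and C3-C4 each drop to a single bond. The varied group therefore stands on an atom that makes no new bond to the acrylate, directly beside C8, which does make one. C9 is separated from C1 by C5.

The forecaster reasoned that the diene would supply the electrons to the acrylate, so that anything helping this supply should lower the barrier. A methyl group on C1 was expected to act as a weak donor toward the diene. The forecaster judged that a chlorine on C1 would pull electron density out of the diene through the sigma framework, and that this would outweigh its lone-pair donation. The size of the chlorine and its nearness to the forming C8-C4 bond were expected to add some repulsion with the ester group. The forecaster concluded that the methyl member would have the lower barrier and that a definite gap would separate the two members.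

What follows is electronic energy at ωB97M-V/def2-TZVP on geometries from B3LYP-D3(BJ)/def2-SVP in the gas phase wherever nothing else is named, with each barrier counted from the separated molecules. The blind forecast that the methyl member would have the lower barrier holds: the barrier in electronic energy above the separated molecules at ωB97M-V/def2-TZVP//B3LYP-D3(BJ)/def2-SVP in the gas phase for the chloro member, 16.2 kcal/mol, is higher than that for the methyl member, 14.6 kcal/mol. As to the size of the separation, the blind forecast of 2.0 kcal/mol for the gap by which the methyl member would lie below the other, both barriers taken in electronic energy above the separated molecules at ωB97M-V/def2-TZVP//B3LYP-D3(BJ)/def2-SVP in the gas phase, came out 0.4 kcal/mol too large, which counts as a hit. Going from the methyl group to the chlorine, the barrier in electronic energy above the separated molecules at ωB97M-V/def2-TZVP//B3LYP-D3(BJ)/def2-SVP in the gas phase of the chloro member lies 1.6 kcal/mol above that of the methyl member.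

The transition states come next, and the two forming bonds are the place to begin, with C8-C4 beside the varied group and C9-C3 away from it. By bond order is meant the Wiberg bond order in the IAO basis, by charge the IAO charge, at B3LYP-D3(BJ)/def2-SVP. Of the two forming bonds, C9-C3 is further along than C8-C4 at the transition state of the methyl member. For the evenness with which the bonds change, the synchronicity at the transition state of the chloro member, 0.76, is larger than that at the transition state of the methyl member, 0.70. Among the remaining quantities at the saddle point, the two members are about the same in the mean share of their change in bond order that the two forming bonds have made, the charge on C9, the charge on C8, the charge on C3 and the charge on C4, all at the transition state. Along the path, the transition state is early in both members.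

The step ends in a ring that keeps the varied group on the double bond C5-C1. For this end point, the reaction energy in electronic energy between the separate, relaxed molecules of the two sides at ωB97M-V/def2-TZVP//B3LYP-D3(BJ)/def2-SVP in the gas phase for the methyl member, -47.7 kcal/mol, and that for the chloro member, -47.9 kcal/mol, are about the same. For the method that supplied the geometries, the barrier in electronic energy above the separated molecules at B3LYP-D3(BJ)/def2-SVP in the gas phase for the chloro member, 8.4 kcal/mol, is higher than that for the methyl member, 6.5 kcal/mol.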